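`C[C:9](C)=[N:6]/[C:2](C)=[N:7]/N`

Question: what does an amino group in place of the hydrogen on N7 do to the four-membered ring closure of this chain of two carbon-nitrogen double bonds?

Both reactions share the same skeleton. C9 carries two methyl groups and is doubly bonded to N6, N6 is singly bonded to C2, C2 carries one methyl group and is doubly bonded to N7. In both, the new bond C9-N7 forms and closes a ring of four atoms, C9, N6, C2 and N7. In the drawn product C9-N6 drops to a single bond, C2-N6 rises to a double bond, and C2-N7 drops to a single bond. The amino member reads `C[C:9](C)=[N:6]/[C:2](C)=[N:7]/N>>C[C:9]1(C)[N:6]=[C:2](C)[N:7]1N`, the hydrogen member `[H]/[N:7]=[C:2](\C)[N:6]=[C:9](C)C>>C[C:9]1(C)[N:6]=[C:2](C)[NH:7]1`.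

The one change sits on N7 itself, an atom that takes up a new bond. How high is each barrier? Where does each step end? How long is C9-N7 at each saddle point, and what charges sit on the two atoms that join?

For the energies, barriers are counted from the minimum at the reactant end of the path; unless something else is named they are given in electronic energy, in the gas phase, at ωB97M-V/def2-TZVP//B3LYP-D3(BJ)/def2-SVP. The calculation gives the following for the climb: going from the hydrogen member to the amino member lowers the barrier in electronic energy above the minimum at the reactant end of the path at ωB97M-V/def2-TZVP//B3LYP-D3(BJ)/def2-SVP in the gas phase by 4.5 kcal/mol, from 34.3 kcal/mol to 29.8 kcal/mol.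

Now the two transition states. The varied group stands on N7, and the bond to ask about is C9-N7. According to the calculation, C9-N7 at the transition state of the hydrogen member, 2.07 Å, and that bond at the transition state of the amino member, 2.07 Å, are about the same. As for the place on the path, the transition state is central in both members. At the end points, the calculation finds that the reaction energy in electronic energy between the minima at the two ends of the path at ωB97M-V/def2-TZVP//B3LYP-D3(BJ)/def2-SVP in the gas phase for the hydrogen member, 7.7 kcal/mol, and that for the amino member, 8.1 kcal/mol, are about the same.

Next come the charges on the atoms that join; the bond orders are of Wiberg's kind, in the IAO basis and the charges are IAO charges, at B3LYP-D3(BJ)/def2-SVP. N7 bears the varied group, and the calculation finds that the charge on N7 at the transition state of the hydrogen member, -0.53 e, is more negative than that at the transition state of the amino member, -0.26 e. Its partner in the new bond is C9, and there the calculation finds that the charge on C9 at the transition state of the hydrogen member, 0.35 e, is more positive than that at the transition state of the amino member, 0.26 e.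

Which charge on C9 goes along with which barrier in this pair?

In this pair the lower barrier in electronic energy above the minimum at the reactant end of the path at ωB97M-V/def2-TZVP//B3LYP-D3(BJ)/def2-SVP in the gas phase goes with the less positive charge on C9 at the transition state.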